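What stands at the reacting atoms of the two molecules on the left? In `CCOC(=O)[C:3]#[N+:5][S-:9]`, C3 carries the ethyl ester group through its carbonyl carbon and is triple-bonded to N5. N5 bears a formal positive charge and is bonded to S9, a terminal sulfur with a formal negative charge. In `Fc1ccc([CH:1]=[O:4])cc1`, C1 carries one hydrogen and a phenyl ring with fluorine para to C1, and it is double-bonded to O4.

What stands on the right? There is one neutral molecule, `CCOC(=O)[C:3]1=[N:5][S:9][O:4][C@H:1]1c1ccc(F)cc1`, with no formal charge on any atom.

The step drawn here, read from left to right, is a 1,3-dipolar cycloaddition of a nitrile sulfide to a carbonyl group.

This way round is one of two ways in which these two partners could add; calculation alone does not settle which way such partners take in an experiment.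

Which bonds are new on the product side? Two bonds form. C3-C1 forms between the carbon bearing the ester group and the carbon bearing the fluorophenyl ring. S9-O4 forms between the sulfur end of the nitrile sulfide and the oxygen of the carbonyl group.

Which bonds are gone? The drawing shows no bond broken outright. C1-O4 drops to a single bond. C3-N5 is triple on the reactant side and double on the product side.

What does the ring look like? The new ring has five members: C3, N5, S9, O4 and C1.

What has changed at C1? It is now a stereocentre with four different neighbours: hydrogen, the fluorophenyl ring, O4 and C3. The drawing gives it one configuration.

By reaction energy is meant the difference between the separate, relaxed molecules of the two sides; the geometries come from B3LYP-D3(BJ)/def2-SVP and stay the same at both levels; the energies are electronic, in the gas phase.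

At B3LYP-D3(BJ)/def2-SVP this step's reaction energy is -16.1 kcal/mol; at ωB97M-V/def2-TZVP it is -29.3 kcal/mol: the reaction energy shifts by -13.2 kcal/mol.

Among the 67 steps counted for this class, shifts run from -10.0 kcal/mol to -6.8 kcal/mol in eight cases of ten, with a median of -8.3 kcal/mol; this step is not among those counted; it lies under that span.

As to a further step of the class, the estimate of the reaction energy at ωB97M-V/def2-TZVP is the value at B3LYP-D3(BJ)/def2-SVP less 8.3 kcal/mol, usually to within 1.7 kcal/mol (how far that span reaches from its median); that margin is on the change of level alone.

On this step: -16.1 kcal/mol less 8.3 kcal/mol gives -24.4 kcal/mol, against -29.3 kcal/mol at ωB97M-V/def2-TZVP; the difference, 4.9 kcal/mol, is outside the margin; without the median shift the two values lie 13.2 kcal/mol apart.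

How often such an estimate holds was counted on some computed cases of the class; for further cases it may hold less often.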